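In `[CH3:4][OH:9].COC[C:5](CC(C)C)=[O:8]>>[CH2:4]=[O:9].COC[C@H:5](CC(C)C)[OH:8]`, two bonds have to be made, H4-C5 and H9-O8, and two have to be broken, H4-C4 and O9-H9. As drawn, from left to right, this step is an uncatalysed transfer of two hydrogens from an alcohol to a carbonyl group. The alcohol is methanol, `[CH3:4][OH:9]`. Its carbon, C4, bears H4 and two further hydrogens, and its oxygen, O9, bears H9, so the two hydrogens that leave stand on neighbouring atoms. The carbonyl partner is the ketone `COC[C:5](=[O:8])CC(C)C`, an open chain with no ring and no stereocentre as drawn. Its carbonyl carbon, C5, is double-bonded to O8 and carries two different carbon substituents, a methoxymethyl group and an isobutyl group. Each of these groups is attached to C5 through a methylene carbon: in the methoxymethyl group that carbon bears the ether oxygen, and in the isobutyl group it bears the branching carbon. Both reactants are neutral as drawn, and the bonds of these two groups stay as they are. Each transferred hydrogen passes between atoms of one element: H4 from the carbon C4 to the carbon C5, and H9 from the oxygen O9 to the oxygen O8. C4-O9 rises to a double bond, and C5-O8 drops to a single bond. The products are formaldehyde, `[CH2:4]=[O:9]`, in which C4 keeps two hydrogens, and the secondary alcohol `COC[C@@H:5]([OH:8])CC(C)C`. In that alcohol C5 now bears the former H4, the hydroxyl oxygen O8 with the former H9, and the two carbon substituents; these four different groups make C5 a stereocentre, drawn in a single configuration. Electronic energies in the gas phase, barriers from the separated molecules; both levels on geometries from B3LYP-D3(BJ)/def2-SVP. The barrier of this step: 22.3 kcal/mol at B3LYP-D3(BJ)/def2-SVP; 27.7 kcal/mol at B3LYP-D3(BJ)/def2-TZVP; the move, +5.4 kcal/mol. Over 92 steps of the class, computed alike, that change has a median of +5.5 kcal/mol; its middle eight tenths run from +4.6 kcal/mol to +6.2 kcal/mol: this step lies inside that span. What to allow for on a next step of this class computed alike: 0.9 kcal/mol around the barrier at B3LYP-D3(BJ)/def2-SVP with the class's median added, as in eight of ten or more of these steps. This step's own sum, 27.8 kcal/mol, misses its barrier at B3LYP-D3(BJ)/def2-TZVP by 0.1 kcal/mol: within the allowance; with nothing added the two barriers lie 5.4 kcal/mol apart; this step is one of the 92 steps counted.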